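Which bonds have to be made and broken in the step `[Cl:7][C:5][Cl:4].c1ccc([C:6]#[C:1]C2OCCO2)cc1>>c1ccc([C:6]2=[C:1](C3OCCO3)[C@@:5]2([Cl:7])[Cl:4])cc1`, what is each molecule, and what stands at the reacting atoms?

As drawn, from left to right, this step is an addition of a singlet carbene to an alkyne (a cyclopropene forms).

The bonds to be made are C5-C6 and C5-C1, two new bonds that join the carbene carbon C5 to both alkyne carbons. No bond breaks as drawn: C6-C1 stands as a triple bond on the left and as a double bond on the right, one of its three links being gone.

The carbene `[Cl:7][C:5][Cl:4]` is dichlorocarbene, a neutral molecule whose carbon C5 carries Cl7 and Cl4 and no other atom. The alkyne `[C:6](#[C:1]C1OCCO1)c1ccccc1` is an internal alkyne with a different group on each of its two carbons, and neither of these carbons carries a hydrogen. C6 bears a phenyl ring. C1 bears a dioxolane ring, attached through the ring carbon that stands between the two oxygens and carries one hydrogen.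

The right side is one molecule, the cyclopropene `[Cl:7][C:5]1([Cl:4])[C:6](c2ccccc2)=[C:1]1C1OCCO1`, and it holds a three-membered ring. In this product C5 has four bonds, to C1, C6, Cl7 and Cl4, where the carbene has two. The double bond of the ring joins C1 and C6, and C5 is the ring carbon outside that double bond.

Electronic energies in the gas phase are used throughout; only the level of the energy changes: the geometries are those of B3LYP-D3(BJ)/def2-SVP; each reaction energy is taken between the separate, relaxed molecules of the two sides.

From B3LYP/def2-SVP to B3LYP-D3(BJ)/def2-SVP this step's reaction energy goes from -68.8 kcal/mol to -77.3 kcal/mol: a shift of -8.5 kcal/mol.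

Within the class, over 239 counted steps, the shift has a median of -4.7 kcal/mol, eight of ten from -7.8 kcal/mol to -3.3 kcal/mol; this step, one of those counted, lies under that span.

Given a further step of the class, its reaction energy at B3LYP/def2-SVP less 4.7 kcal/mol stands for the one at B3LYP-D3(BJ)/def2-SVP; the margin is 3.1 kcal/mol, as far as that span reaches from the median; the margin tells how well the one level can stand in for the other in this class, not how accurate either is.

For this step the rule yields -68.8 kcal/mol less 4.7 kcal/mol, that is -73.5 kcal/mol; the value computed at B3LYP-D3(BJ)/def2-SVP is -77.3 kcal/mol, a gap of 3.8 kcal/mol, outside the margin. On the same geometries the more reliable ωB97M-V/def2-TZVP gives this step a reaction energy of -71.3 kcal/mol.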